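The question: for the step `C/[N:5]=[C:7](\C(F)(F)F)[O:1][c:9]1cccc(C2CC2)c1>>C[N:5]([C:7](C(F)(F)F)=[O:1])[c:9]1cccc(C2CC2)c1`, how high is the barrier, and how far does that number differ from level to level on a single set of optimised structures?

The bond C9-N5 has to form and the bond C9-O1 has to break. The ring carbon C9 is bound to O1 on the left and to N5 on the right, so the ring that carries the cyclopropyl group changes its partner. C7 stays bonded to both O1 and N5 and keeps its trifluoromethyl group, and the methyl group stays on N5. In the same step, O1-C7 rises to a double bond and C7-N5 drops to a single bond. The step drawn here, read from left to right, is a Chapman rearrangement.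

The saddle point and the minima on both sides were optimised at B3LYP-D3(BJ)/def2-SVP, and every other level in this answer is a single point on those structures. Three questions are open. How high is the barrier at the level of the geometry? What does each other level give on the same structures? How far does each of those numbers stand from the first?

Energies are given in electronic energy at B3LYP-D3(BJ)/def2-SVP in the gas phase and a barrier is counted from the minimum at the reactant end of the path, unless something else is named. For the level of the geometry, the calculation gives a barrier that comes to 43.7 kcal/mol above the minimum at the reactant end of the path, in electronic energy at B3LYP-D3(BJ)/def2-SVP in the gas phase.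

Three of the single-point levels share a functional and differ in basis set. The first of them yields a barrier that comes to 49.5 kcal/mol above the minimum at the reactant end of the path, in electronic energy at M06-2X/6-31G(d)//B3LYP-D3(BJ)/def2-SVP in the gas phase. The second brings a barrier that comes to 48.6 kcal/mol above the minimum at the reactant end of the path, in electronic energy at M06-2X/6-311+G(d,p)//B3LYP-D3(BJ)/def2-SVP in the gas phase. The third has a barrier that comes to 48.8 kcal/mol above the minimum at the reactant end of the path, in electronic energy at M06-2X/def2-TZVP//B3LYP-D3(BJ)/def2-SVP in the gas phase. The remaining level has a functional of its own, and with it comes a barrier that comes to 46.2 kcal/mol above the minimum at the reactant end of the path, in electronic energy at ωB97X-D/def2-SVP//B3LYP-D3(BJ)/def2-SVP in the gas phase.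

Now the two ends of the path, in the same sequence of levels. The level of the geometry gives a -19.3 kcal/mol reaction energy between the minima at the two ends of the path, in electronic energy at B3LYP-D3(BJ)/def2-SVP in the gas phase. The first single point yields a -17.0 kcal/mol reaction energy between the minima at the two ends of the path, in electronic energy at M06-2X/6-31G(d)//B3LYP-D3(BJ)/def2-SVP in the gas phase. The second brings a -18.4 kcal/mol reaction energy between the minima at the two ends of the path, in electronic energy at M06-2X/6-311+G(d,p)//B3LYP-D3(BJ)/def2-SVP in the gas phase. The third has a -17.1 kcal/mol reaction energy between the minima at the two ends of the path, in electronic energy at M06-2X/def2-TZVP//B3LYP-D3(BJ)/def2-SVP in the gas phase. The remaining level comes with a -20.5 kcal/mol reaction energy between the minima at the two ends of the path, in electronic energy at ωB97X-D/def2-SVP//B3LYP-D3(BJ)/def2-SVP in the gas phase.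

That leaves the third question, the barrier at each level set against the level of the geometry. The basis sets come first, in the same sequence. From B3LYP-D3(BJ)/def2-SVP to M06-2X/6-31G(d)//B3LYP-D3(BJ)/def2-SVP the barrier, counted from the minimum at the reactant end of the path, rises by 5.8 kcal/mol; both barriers are in electronic energy in the gas phase. The second basis set is next: from B3LYP-D3(BJ)/def2-SVP to M06-2X/6-311+G(d,p)//B3LYP-D3(BJ)/def2-SVP the barrier, counted from the minimum at the reactant end of the path, rises by 4.9 kcal/mol; both barriers are in electronic energy in the gas phase. The third is the last of this group: from B3LYP-D3(BJ)/def2-SVP to M06-2X/def2-TZVP//B3LYP-D3(BJ)/def2-SVP the barrier, counted from the minimum at the reactant end of the path, rises by 5.1 kcal/mol; both barriers are in electronic energy in the gas phase. For the remaining functional, from B3LYP-D3(BJ)/def2-SVP to ωB97X-D/def2-SVP//B3LYP-D3(BJ)/def2-SVP the barrier, counted from the minimum at the reactant end of the path, rises by 2.5 kcal/mol; both barriers are in electronic energy in the gas phase.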